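`COC(=O)C[C:9]#[N+:7][S-:2].COC(=O)[C:4]#[C:5]C(F)(F)F`

On the left of the scheme, the carbon C9 of the first molecule carries a methylene group that leads on to a methyl ester, and the formal charges of that molecule stand on N7, positive, and on S2, negative; in the second molecule, the two alkyne carbons each bear one substituent, a methyl ester on C4 and a trifluoromethyl group on C5: `COC(=O)C[C:9]#[N+:7][S-:2].COC(=O)[C:4]#[C:5]C(F)(F)F>>COC(=O)C[c:9]1[n:7][s:2][c:4](C(=O)OC)[c:5]1C(F)(F)F`.

The step drawn here, read from left to right, is a 1,3-dipolar cycloaddition of a nitrile sulfide to an alkyne.

The first molecule is an open chain in which C9-N7 is drawn as a triple bond and a single bond ties the nitrogen to the sulfur. The second molecule has its triple bond at C5-C4. Two molecules stand on the left and one on the right. The two ends of each partner differ, which leaves two orientations open for their pairing. In the one drawn, the new bond C9-C5 joins the carbon of the chain to the alkyne carbon with the trifluoromethyl group, and the new bond S2-C4 joins the sulfur to the alkyne carbon with the ester. Two bonds form, and no pair of atoms loses its connection. The product is a five-membered ring of three carbons, one nitrogen and one sulfur. Written with alternating single and double bonds, this ring has a double bond at C9-N7 and another at C5-C4, where the left side has triple bonds. The product is drawn with no formal charges.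

Each reaction energy is the difference between the separate, relaxed molecules of the two sides: what the product side has, less what the reactant side has; energies, geometries and harmonic frequencies alike come from B3LYP-D3(BJ)/def2-SVP, gas phase; the class is one in which two molecules become one; free energies are for ideal gases at 298.15 K, each species at 1 atm. In electronic energy the reaction energy is -91.8 kcal/mol, in free energy -70.4 kcal/mol: this step's correction comes to +21.4 kcal/mol. The entropy term alone comes to +18.9 kcal/mol: the product is one molecule where two moved and turned freely, and that motion is now vibration; zero-point energy and thermal enthalpy make up the other +2.5 kcal/mol of the correction. Across all classes, over 22,021 computed steps in which two molecules become one (none larger than 28 non-hydrogen atoms), the middle one of the corrections is +18.1 kcal/mol; four in five stay between +16.1 kcal/mol and +19.7 kcal/mol; for a similar step of a class not counted here: add 18.1 kcal/mol to its electronic reaction energy; margin 2.0 kcal/mol. That count is mostly of cycloadditions, though, and a whole class of any kind can lie outside its margin, often at about 15 kcal/mol. The 396 steps counted for this class have their median correction at +17.4 kcal/mol, and four in five of the corrections lie between +15.9 kcal/mol and +19.4 kcal/mol; this step's own correction lies over that range. On a further step of the class the estimate of the reaction energy in free energy is its electronic reaction energy plus 17.4 kcal/mol, give or take 2.0 kcal/mol, that range's farthest reach from its median; a margin here is on the correction alone, not on the reaction energy's own accuracy. Here the rule by the count of molecules yields -73.7 kcal/mol and the calculation -70.4 kcal/mol: a gap of 3.3 kcal/mol, outside that rule's margin of 2.0 kcal/mol. The class's rule on this step: -91.8 kcal/mol plus 17.4 kcal/mol gives -74.4 kcal/mol, 4.0 kcal/mol from the computed -70.4 kcal/mol, outside the class's margin of 2.0 kcal/mol; of the two the rule by the count of molecules lands nearer.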